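Read off the drawing, the reactant `C[C:7](C)([OH:9])[CH2:1][O:4]O` has two neighbouring carbons that each carry an oxygen. C7 is a tertiary carbon: it bears two methyl groups, the hydroxyl oxygen O9 and the methylene carbon C1. C1 is a primary carbon, bonded to C7 and to O4, and O4 is the inner oxygen of a hydroperoxy group. In the product `C[C:7](C)([O:4]O)[CH2:1][OH:9]` the two oxygen groups have changed places. The hydroxyl group sits on C1 and the hydroperoxy group sits on C7. The carbon skeleton, the oxygen-oxygen bond and both oxygen-hydrogen bonds are drawn the same on both sides.

That gives four changes. C7-O9 breaks. C1-O4 breaks. C7-O4 forms. C1-O9 forms. The four reacting atoms C7, O9, C1 and O4 make up a ring of four atoms at the transition state, with each oxygen placed between the two carbons.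

What would one expect from the structures alone? The forecaster reasoned that a swap of two oxygen groups within a four-membered ring should be very costly. It reasoned that both carbons would have to take on a fifth partner in part, and that the oxygen lone pairs would be pushed close to one another. The forecaster thought that nothing in the molecule would offer help that the reactant lacks. The forecaster judged that the two isomers should lie close in energy because the same kinds of bond stand on both sides, so the barrier was expected to come almost wholly from the four-centred arrangement. On O9, the forecaster argued that the methyl groups on C7 would tolerate some positive character there, so loss of the hydroxyl group from C7 should run ahead of the new bond to C1. The forecaster pictured O9 closer to C7 than to C1 at the transition state, and it thought that the primary carbon would cope poorly with charge.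

Now the geometry of the saddle point. The calculation gives lengths of 1.99 Å for C7-O9 and 2.01 Å for C1-O4 and 2.15 Å for C7-O4 and 1.84 Å for C1-O9 at the transition state. On the distance from the tertiary carbon to the hydroxyl oxygen: the forecast of 1.95 Å for C7-O9 was 0.04 Å too short, which counts as a hit. On the distance from the primary carbon to the same oxygen: the forecast of 2.05 Å for C1-O9 was 0.21 Å too long.

Distances alone do not say how much of each bond is there. For that, by bond order is meant the Wiberg bond order in the IAO basis, by charge the IAO charge, at B3LYP-D3(BJ)/def2-SVP on the data set's geometries. For the two breaking bonds the calculation gives that the bond order of C7-O9 at the transition state, 0.36, and that of C1-O4, 0.34, are about the same. For the two forming bonds it gives that the bond order of C1-O9 at the transition state, 0.48, is larger than that of C7-O4, 0.24. Counted as shares of the change between reactant and product, C7-O9 has made 64% of its change in bond order at the transition state, and C1-O4 has made 67% of its change in bond order. On the forming side, C7-O4 has made 24% of its change in bond order, and C1-O9 has made 48% of its change in bond order. At each carbon the breaking bond can be set against the forming one. At C7 the calculation finds that at the transition state, C7-O9 is further along than C7-O4. At C1 it finds that at the transition state, C1-O9 is less advanced than C1-O4. On the two bonds of O9: the blind forecast that C7-O9 would be further along than C1-O9 at the transition state has the numbers leaning in its favour: they put C7-O9 ahead, though not by enough on every measure for a firm call. Over the whole ring, the four forming and breaking bonds have made 51% of their change in bond order on average at the transition state, and the transition state is central.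

Where does the charge sit in this ring? On the carbons the calculation puts 0.30 e on C7 at the transition state and -0.02 e on C1. On the oxygens it puts -0.42 e on O4 and -0.62 e on O9.

How high is the barrier? A word on the convention comes in here: unless something else is named, an energy here is an electronic energy at B3LYP-D3/TZVP in the gas phase, and a barrier is counted from the reactant as the data set optimised it on its own. Bond orders and charges are ours, at B3LYP-D3(BJ)/def2-SVP on the geometries of the RGD1 data set; the energies are that set's own, at B3LYP-D3/TZVP; the set assigned the saddle point to this reaction with a trained classifier, and it reports no path followed from it at a DFT level. The data set lists this step in the opposite direction: the side told here as the reactant is the one that it lists as the product, and the barrier told here is counted from the data set's own energies of the saddle point and of that side. For the swap as drawn the calculation gives a barrier of 71.2 kcal/mol in electronic energy at B3LYP-D3/TZVP in the gas phase (above the reactant as the data set optimised it on its own). On the height of the barrier: the blind forecast of 65.0 kcal/mol for the barrier in electronic energy at B3LYP-D3/TZVP in the gas phase (above the reactant as the data set optimised it on its own) was 6.2 kcal/mol too low. For the two isomers side by side the calculation gives a -0.3 kcal/mol reaction energy in electronic energy at B3LYP-D3/TZVP in the gas phase (between the molecules of the two sides, each as the data set optimised it on its own). For the way back it gives a reverse barrier of 71.5 kcal/mol in electronic energy at B3LYP-D3/TZVP in the gas phase (above the product as the data set optimised it on its own).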